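I start with what is drawn. One molecule is `CC(=O)[N-:2][N+:7](C)=[CH2:8]`. N2 carries the acetyl group and a formal negative charge. N7, bonded to it, carries a methyl group and a formal positive charge. C8 sits on N7 as a bare methylene end, joined by a double bond. The other molecule is `c1coc([C:4]#[CH:1])n1`. It is an alkyne. C1 is the terminal carbon and carries one hydrogen. C4 carries the oxazolyl ring, joined through the ring carbon that stands between oxygen and nitrogen.

So one molecule offers two reacting ends, N2 and C8, and the other offers two carbons. Two pairings are possible, and I write down each. One goes by the name substituted carbon at carbon. C8-C4 forms and N2-C1 forms: `CC(=O)[N-:2][N+:7](C)=[CH2:8].c1coc([C:4]#[CH:1])n1>>CC(=O)[N:2]1[N:7](C)[CH2:8][C:4](c2ncco2)=[CH:1]1`. The other goes by the name substituted carbon at nitrogen. C8-C1 forms and N2-C4 forms: `CC(=O)[N-:2][N+:7](C)=[CH2:8].c1coc([C:4]#[CH:1])n1>>CC(=O)[N:2]1[N:7](C)[CH2:8][CH:1]=[C:4]1c1ncco1`. Each pairing makes one carbon-carbon bond and one carbon-nitrogen bond. Each product holds a five-membered ring. In each product C8-N7 drops to a single bond and C1-C4 drops to a double bond. In the substituted carbon at nitrogen product the oxazolyl ring sits on a carbon bonded to N2. In the substituted carbon at carbon product it sits on a carbon bonded to C8.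

Which pairing would a reader of the structures pick? The forecaster reasoned that N2 would be the nucleophilic end and C8 the electrophilic end. The forecaster thought that the oxazolyl ring would polarize the alkyne, but mistook C4 for the place for a nucleophile to add, which with this accepting ring is the far carbon, C1. It wrongly thought that the anion from an addition at C4 should spread into the ring, though only addition at C1 gives an anion that can. From those mistaken premises the forecaster reasoned that N2 would go to C4 and leave C1 for C8. It reasoned that the acetyl group on N2 would cost something beside the ring on C4. The forecaster judged that the supposed electronic match should outweigh that cost. The forecaster expected that the substituted carbon at nitrogen path would have the lower barrier, and it guessed a gap of definite size.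

What follows is electronic energy at ωB97M-V/def2-TZVP on geometries from B3LYP-D3(BJ)/def2-SVP in the gas phase, with each barrier counted from the separated molecules, wherever nothing else is named. As to the two barriers, the blind forecast that the substituted carbon at nitrogen path would have the lower barrier does not hold: the barrier in electronic energy above the separated molecules at ωB97M-V/def2-TZVP//B3LYP-D3(BJ)/def2-SVP in the gas phase on the substituted carbon at nitrogen path, 10.4 kcal/mol, is higher than that on the substituted carbon at carbon path, 7.4 kcal/mol. The blind forecast of 3.0 kcal/mol for the gap by which the substituted carbon at nitrogen path would lie below the other, both barriers taken in electronic energy above the separated molecules at ωB97M-V/def2-TZVP//B3LYP-D3(BJ)/def2-SVP in the gas phase, came out 6.0 kcal/mol too large.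

I keep those barriers in mind and go to the structures behind them. The bond orders are of Wiberg's kind, in the IAO basis and the charges are IAO charges, at B3LYP-D3(BJ)/def2-SVP. I begin with the substituted carbon at carbon path. There the calculation shows lengths of 2.36 Å for C8-C4 and 2.23 Å for N2-C1 at the transition state of the substituted carbon at carbon path. N2-C1 and C8-C4 are about equally far along at the transition state of the substituted carbon at carbon path. Now I turn to the substituted carbon at nitrogen path. Its optimised structure has lengths of 2.18 Å for C8-C1 and 2.54 Å for N2-C4 at the transition state of the substituted carbon at nitrogen path. At the transition state of the substituted carbon at nitrogen path, N2-C4 is less advanced than C8-C1. Where does each one sit on its path? The transition state is early in both paths.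

Now the charges. I look at C8, the methylene end that both paths bring to the alkyne. The charge on C8 at the transition state of the substituted carbon at nitrogen path, -0.15 e, and that at the transition state of the substituted carbon at carbon path, -0.14 e, are about the same. Then I look at N2 and the two alkyne carbons. For the substituted carbon at carbon path I read -0.31 e on N2 at the transition state of the substituted carbon at carbon path, -0.13 e on C4 and -0.13 e on C1. For the substituted carbon at nitrogen path I read -0.33 e on N2 at the transition state of the substituted carbon at nitrogen path, -0.02 e on C4 and -0.20 e on C1.

I set the two paths side by side and commit. The barrier in electronic energy above the separated molecules at ωB97M-V/def2-TZVP//B3LYP-D3(BJ)/def2-SVP in the gas phase of the substituted carbon at carbon path lies 3.0 kcal/mol below that of the substituted carbon at nitrogen path. The substituted carbon at carbon path is favoured over the substituted carbon at nitrogen path, of the paths computed.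

What about the two products? The reaction energy in electronic energy between the separate, relaxed molecules of the two sides at ωB97M-V/def2-TZVP//B3LYP-D3(BJ)/def2-SVP in the gas phase on the substituted carbon at carbon path, -70.5 kcal/mol, is lower than that on the substituted carbon at nitrogen path, -65.0 kcal/mol.

I take one look at the barriers again. The barrier in electronic energy above the separated molecules at B3LYP-D3(BJ)/def2-SVP in the gas phase on the substituted carbon at carbon path, 2.5 kcal/mol, is lower than that on the substituted carbon at nitrogen path, 4.4 kcal/mol.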